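A: Take the step as drawn, `C=C/[CH:2]=[C:8](C1CCC1)\[CH:7]=[CH:6]/[CH3:9]>>C=C[CH2:2]/[C:8](C1CCC1)=[CH:7]\[CH:6]=[CH2:9]`. A cyclobutyl group sits on C8, a vinyl group sits on C2, and C9 is a methyl carbon that carries H9.

B: What has to change between the two sides?

A: H9-C9 breaks and H9-C2 forms. C9-C6 rises to a double bond, C7-C8 rises to a double bond, C6-C7 drops to a single bond and C8-C2 drops to a single bond.

B: Which carbons lie between C9 and C2?

A: C6, C7 and C8, which makes a chain of five carbons, counting both ends.

A: The step drawn here, read from left to right, is a [1,5]-sigmatropic hydrogen shift.

B: At which level was the geometry found?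

A: The saddle point and the minima on both sides were optimised at B3LYP-D3(BJ)/def2-SVP. Every other level here is a single point on those geometries.

B: Two questions stay open, then. How high is the barrier at that level, and how far does the number differ at the others?

A: Here the level is B3LYP-D3(BJ)/def2-SVP in the gas phase, energies are told in electronic energy and a barrier is measured from the reactant at its lowest located minimum, save where something else is named. The calculation arrives at a barrier of 38.5 kcal/mol at B3LYP-D3(BJ)/def2-SVP in the gas phase, in electronic energy, above the reactant at its lowest located minimum. For the reaction energy it has a reaction energy of 5.0 kcal/mol at B3LYP-D3(BJ)/def2-SVP in the gas phase, in electronic energy, between the reactant and the product, each at its lowest located minimum.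

B: What about B3LYP/def2-SVP?

A: The step needs a barrier of 40.1 kcal/mol at B3LYP/def2-SVP//B3LYP-D3(BJ)/def2-SVP in the gas phase, in electronic energy, above the reactant at its lowest located minimum. The two sides are separated by a reaction energy of 4.7 kcal/mol at B3LYP/def2-SVP//B3LYP-D3(BJ)/def2-SVP in the gas phase, in electronic energy, between the reactant and the product, each at its lowest located minimum. With B3LYP-D3(BJ)/def2-SVP as the reference, B3LYP/def2-SVP//B3LYP-D3(BJ)/def2-SVP gives a barrier, counted from the reactant at its lowest located minimum, that is 1.6 kcal/mol higher, in electronic energy in the gas phase.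

B: And B3LYP-D3(BJ)/def2-TZVP, with the basis set changed?

A: That single point yields a barrier of 40.2 kcal/mol at B3LYP-D3(BJ)/def2-TZVP//B3LYP-D3(BJ)/def2-SVP in the gas phase, in electronic energy, above the reactant at its lowest located minimum. Its counterpart for the two minima is a reaction energy of 4.8 kcal/mol at B3LYP-D3(BJ)/def2-TZVP//B3LYP-D3(BJ)/def2-SVP in the gas phase, in electronic energy, between the reactant and the product, each at its lowest located minimum. With B3LYP-D3(BJ)/def2-SVP as the reference, B3LYP-D3(BJ)/def2-TZVP//B3LYP-D3(BJ)/def2-SVP gives a barrier, counted from the reactant at its lowest located minimum, that is 1.7 kcal/mol higher, in electronic energy in the gas phase.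

B: Now another functional: ωB97X-D/def2-SVP.

A: Here the saddle point stands at a barrier of 40.6 kcal/mol at ωB97X-D/def2-SVP//B3LYP-D3(BJ)/def2-SVP in the gas phase, in electronic energy, above the reactant at its lowest located minimum. The minima give a reaction energy of 4.6 kcal/mol at ωB97X-D/def2-SVP//B3LYP-D3(BJ)/def2-SVP in the gas phase, in electronic energy, between the reactant and the product, each at its lowest located minimum. With B3LYP-D3(BJ)/def2-SVP as the reference, ωB97X-D/def2-SVP//B3LYP-D3(BJ)/def2-SVP gives a barrier, counted from the reactant at its lowest located minimum, that is 2.1 kcal/mol higher, in electronic energy in the gas phase.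

B: That leaves the pair of basis sets, beginning with M06-2X/6-31G(d).

A: The hydrogen shift comes out with a barrier of 42.2 kcal/mol at M06-2X/6-31G(d)//B3LYP-D3(BJ)/def2-SVP in the gas phase, in electronic energy, above the reactant at its lowest located minimum. Beside it stands a reaction energy of 5.0 kcal/mol at M06-2X/6-31G(d)//B3LYP-D3(BJ)/def2-SVP in the gas phase, in electronic energy, between the reactant and the product, each at its lowest located minimum. With B3LYP-D3(BJ)/def2-SVP as the reference, M06-2X/6-31G(d)//B3LYP-D3(BJ)/def2-SVP gives a barrier, counted from the reactant at its lowest located minimum, that is 3.7 kcal/mol higher, in electronic energy in the gas phase.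

B: And M06-2X/6-311+G(d,p)?

A: The final single point yields a barrier of 42.4 kcal/mol at M06-2X/6-311+G(d,p)//B3LYP-D3(BJ)/def2-SVP in the gas phase, in electronic energy, above the reactant at its lowest located minimum. The minima on both sides are separated by a reaction energy of 4.4 kcal/mol at M06-2X/6-311+G(d,p)//B3LYP-D3(BJ)/def2-SVP in the gas phase, in electronic energy, between the reactant and the product, each at its lowest located minimum. With B3LYP-D3(BJ)/def2-SVP as the reference, M06-2X/6-311+G(d,p)//B3LYP-D3(BJ)/def2-SVP gives a barrier, counted from the reactant at its lowest located minimum, that is 3.9 kcal/mol higher, in electronic energy in the gas phase.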